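What could the forecaster see? Only the drawn structures, the bonds that change, and the question asked. No energy, no length, no optimised geometry. I start from the same place.

The reaction is `CC[O:9][C:6](C)=O.[O:8]=[NH:4]>>CC[O:9][NH:4][O:8][C:6](C)=O`. For the names, partner A is `[NH:4]=[O:8]`, which bears N4 and O8, and partner B is `CC[O:9][C:6](C)=O`, which bears C6 and O9. I read the drawing. N4-O9 forms. C6-O8 forms. C6-O9 breaks. The nitrogen-oxygen unit ends up between the acyl carbon and the ethoxy oxygen. The reacting atoms C6, O9, N4 and O8 close a ring of four atoms at the transition state.

Now the forecast. The forecaster reasoned that a four-centre exchange of this sort should be costly. It reasoned that overlap in the square would be poor and that no charge separation would steady the partial bonds. The forecaster judged the ethoxy group a mediocre leaving group and expected no relief from the nitrogen end. The forecaster concluded that the barrier should lie where uncatalysed four-centre insertions into ester bonds usually lie. For the geometry, the forecaster pictured C6 roughly midway between its two oxygens. The forming and the breaking bond at C6 should then be stretched to much the same extent. The forecaster inferred that the saddle point would sit in the middle of the path.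

I turn to the calculation, geometry to begin with. I look at the new bond to the acyl carbon. The optimised saddle point has C6-O8 at 1.81 Å at the transition state. On this length, the forecast of 1.85 Å for C6-O8 is 0.04 Å longer than the calculated value and counts as a hit. Next I look at the bond to the ethoxy oxygen. It starts with C6-O9 at 1.35 Å at the reactant end of the path. At the saddle point I find C6-O9 at 1.85 Å at the transition state. The forecast of 1.80 Å for C6-O9 is 0.05 Å shorter than the calculated value and counts as a hit. The ring's remaining new contact is N4-O9 at 1.79 Å.

How far have the bonds come? I need a convention: by bond order is meant the Wiberg bond order in the IAO basis, by charge the IAO charge, at B3LYP-D3(BJ)/def2-SVP. With it, C6-O9 has made 61% of its change in bond order at the transition state, and C6-O8 has made 41% of its change in bond order. For the nitrogen end, N4-O9 has made 55% of its change in bond order. The overall figure is plain: on average the three forming and breaking bonds stand at 52% of their change in bond order. Regarding the place of the saddle point on the path, the blind forecast that the transition state would be central holds: this is a central transition state.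

Now the cost. Before any energy I fix the terms: the level is ωB97M-V/def2-TZVP//B3LYP-D3(BJ)/def2-SVP in the gas phase and the energies are given in electronic energy, unless something else is named; a barrier is counted from the complex of the two partners. I ask where the effort goes. In the split into distortion and interaction, the electronic distortion energy of partner B at B3LYP-D3(BJ)/def2-SVP in the gas phase, 47.4 kcal/mol, is larger than that of partner A, 7.0 kcal/mol. The two bent partners bring an electronic interaction energy of -4.8 kcal/mol between the two distorted partners at the transition state at B3LYP-D3(BJ)/def2-SVP in the gas phase. Then the climb itself. The calculation finds a 60.3 kcal/mol barrier in electronic energy above the complex of the two partners at ωB97M-V/def2-TZVP//B3LYP-D3(BJ)/def2-SVP in the gas phase. As to this height, the blind forecast of 42.0 kcal/mol for the barrier in electronic energy above the complex of the two partners at ωB97M-V/def2-TZVP//B3LYP-D3(BJ)/def2-SVP in the gas phase lies 18.3 kcal/mol under the calculated value.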